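What can be read off the drawing before any energy is asked for? In `CSc1c[c:6]([O:7][CH2:10][CH:5]=[CH2:9])[cH:2][cH:3][cH:11]1` the ring carbon C6 carries the ether oxygen O7, and O7 carries an allyl chain: the methylene C10, then C5, then the terminal methylene C9. Next to C6 in the ring stands C2, which bears only a hydrogen; beyond it come C3 and C11. A methylthio group sits on the ring at a carbon that takes no part in the change. The product `CSC1=C[C:6](=[O:7])[C@@H:2]([CH2:9][CH:5]=[CH2:10])[CH:3]=[CH:11]1` has the allyl chain on C2, attached through C9, and a carbonyl group at C6.

So the bookkeeping is plain. C2-C9 forms and O7-C10 breaks. C6-O7 rises to a double bond, and so does C10-C5, while C5-C9 drops to a single bond. At the saddle point six of the labelled atoms make up a ring, in a chair shape, and a bond that changes lies outside that ring.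

How high is the barrier, and how does its value depend on the level chosen for the energy? A convention has to be fixed before anything is quoted: what follows is electronic energy at B3LYP-D3(BJ)/def2-SVP in the gas phase wherever nothing else is named, with each barrier counted from the reactant at its lowest located minimum. The saddle point and the minima on both sides were optimised there, and every other level is a single point on those structures.

What does a change of basis set alone do? In the calculation, going from B3LYP-D3(BJ)/def2-SVP to B3LYP-D3(BJ)/6-31G(d)//B3LYP-D3(BJ)/def2-SVP, in electronic energy in the gas phase, lowers the barrier, counted from the reactant at its lowest located minimum, by 2.0 kcal/mol. What comes of the next level? Here going from B3LYP-D3(BJ)/def2-SVP to PBE0-D3(BJ)/def2-SVP//B3LYP-D3(BJ)/def2-SVP, in electronic energy in the gas phase, raises the barrier, counted from the reactant at its lowest located minimum, by 3.1 kcal/mol. And the remaining one? For this saddle point, going from B3LYP-D3(BJ)/def2-SVP to ωB97M-V/def2-TZVP//B3LYP-D3(BJ)/def2-SVP, in electronic energy in the gas phase, raises the barrier, counted from the reactant at its lowest located minimum, by 5.9 kcal/mol.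

Which barriers stand behind these shifts? Computed level by level, the barrier in electronic energy above the reactant at its lowest located minimum in the gas phase, always with the saddle point and the minima on both sides as optimised at B3LYP-D3(BJ)/def2-SVP, comes to 33.1 kcal/mol at B3LYP-D3(BJ)/def2-SVP, 31.1 kcal/mol at B3LYP-D3(BJ)/6-31G(d), 36.2 kcal/mol at PBE0-D3(BJ)/def2-SVP and 39.0 kcal/mol at ωB97M-V/def2-TZVP.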